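Begin with one molecule at the reactant end of the path, its bonds as drawn. As drawn, the reaction is `C[N+:4](C)(C)[N-:8][C:6](=[O:1])[c:3]1cccnc1>>C[N:4](C)C.c1cnc[c:3]([N:8]=[C:6]=[O:1])c1`. On the left, N4 bears three methyl groups and a positive formal charge. It is bonded to N8, which bears a negative formal charge. N8 is bonded to the acyl carbon C6. C6 has a double bond to O1 and is also bonded to C3, a carbon of a ring. The ring has six atoms, and one of them is nitrogen.

As drawn, from left to right, this step is a Curtius-type rearrangement of an N-acyl aminimide, the carbon group passing from the acyl carbon to nitrogen as the tertiary amine leaves.

Set the two sides of the drawing against each other and the changes can be named. C3-N8 forms. C3-C6 breaks. N8-N4 breaks. C6-N8 rises to a double bond. On the right stand two molecules: the tertiary amine `C[N:4](C)C`, which holds N4, and `[O:1]=[C:6]=[N:8][c:3]1cccnc1`, in which N8 is bonded to both C3 and C6. So C3 trades C6 for N8 as its partner, and N8 trades N4 for C3. What stays open is how these bonds share the journey, where the saddle point falls and how high it stands.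

Two conventions come in as the path is followed. Energies are given in electronic energy at B3LYP-D3(BJ)/def2-SVP in the gas phase, unless something else is named, and a barrier is counted from the minimum at the reactant end of the path. The charges are IAO charges and the bond orders are of Wiberg's kind, in the IAO basis. In the calculation, the atoms to look at on the climb are N8, N4 and C3: at 26% of the stretch of the path in which the bonds change the electronic energy at B3LYP-D3(BJ)/def2-SVP in the gas phase is 29.4 kcal/mol above the minimum at the reactant end of the path, with C3-N8 at 2.09 Å (bond order 0.15), C3-C6 at 1.57 Å (0.80), N8-N4 at 1.94 Å (0.57).

The path runs in one stage. Three bonds are drawn as forming or breaking in it. Do they change together or one after the other? Along the path N8-N4 changes before C3-N8, and along the path C3-C6 lags behind N8-N4.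

Where does the transition state lie? The transition state comes at 43% of the stretch of the path in which the bonds change. The three forming and breaking bonds have made 49% of their change in bond order at the transition state, on average: by that measure (under 40% early, over 60% late) it is central; where it lies on the way, in per cent of the stretch, is another measure.

N8-N4 is the bond to hold against the other two at that saddle point. How do C3-N8 and C3-C6 stand against it there? At the transition state, C3-N8 is less advanced than N8-N4, and at the transition state, N8-N4 is further along than C3-C6.

How high does the path stand at that saddle point? The calculation gives a barrier in electronic energy above the minimum at the reactant end of the path at B3LYP-D3(BJ)/def2-SVP in the gas phase that comes to 36.2 kcal/mol. Beside it stands a barrier in electronic energy above the minimum at the reactant end of the path at ωB97M-V/def2-TZVP//B3LYP-D3(BJ)/def2-SVP in the gas phase that comes to 39.9 kcal/mol.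

Then turn to C3 and its two bonds, C3-N8 and C3-C6, with N8-N4 beside them in the same computed structure: at 75% of the stretch of the path in which the bonds change the electronic energy at B3LYP-D3(BJ)/def2-SVP in the gas phase is 10.5 kcal/mol above the minimum at the reactant end of the path, with C3-N8 at 1.50 Å (bond order 0.87), C3-C6 at 1.91 Å (0.16), N8-N4 at 2.55 Å (0.01).

At 75% of that stretch the path is not yet at its end: the energy there lies 37.2 kcal/mol above the minimum at the product end of the path. The step comes out with a reaction energy of -26.7 kcal/mol in electronic energy between the minima at the two ends of the path at B3LYP-D3(BJ)/def2-SVP in the gas phase.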